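What the forecaster could see here was the drawn step and the list of bonds that change; what it could not see was any number from the calculation. The reaction is `Oc1ccc(/C=C/C(=C\c2ccc(O)cc2)[C@:8](OCC(F)(F)F)([O-:11])[NH+:7]2CCCC2)cc1.c1cc[nH:6][c:4](=[O:2])c1>>Oc1ccc(/C=C/C(=C\c2ccc(O)cc2)[C@:8](OCC(F)(F)F)([OH:11])[N:7]2CCCC2)cc1.c1cc[n:6][c:4]([OH:2])c1`. Read left to right, the step is a proton relay through 2-pyridone that turns a zwitterionic tetrahedral adduct into the neutral one. On the left, C8 carries O11, N7 and the trifluoroethoxy group, with a formal negative charge on O11 and a formal positive charge on N7, which bears H7. The pyridone holds H6 on N6 and O2 on C4. Across the arrow O11-H6 and H7-O2 form, and N7-H7 and N6-H6 break.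

The forecaster reasoned that the adduct with its separated charges would lie high in energy. It reasoned that losing that separation should outweigh the cost of the less favoured tautomer of the pyridone. The forecaster thought that strong contacts in the reactants should pull both protons partway across. The forecaster inferred its figure for the barrier from these arguments. The forecaster judged that O11 should be strongly basic and that the proton on N6 should be fairly acidic. It expected H6 to stand roughly between N6 and O11 at the saddle point. The forecaster argued that O2 should become much more basic as N6 loses H6, and that this should pull H7 from N7. It expected a clear stretch of N7-H7 at the saddle point because the two transfers should be concerted and H7 should be weakly held.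

The neural network potential OrbMol v2 gave energies and geometries alike. Unless something else is named, barriers are counted from the minimum at the reactant end of the path and given in electronic energy, in the gas phase, from OrbMol v2; at that end the molecules lie together as one complex. For this step the calculation gives a barrier that comes to 3.5 kcal/mol. The blind forecast of 3.0 kcal/mol for the barrier turned out 0.5 kcal/mol too low. The overall balance of the step is a -2.2 kcal/mol reaction energy between the minima at the two ends of the path, where the products lie together as one complex. Only one starting conformer was followed.

Now the geometry around the two protons. In the reactants H6 sits on N6, with an N6-H6 distance of 1.05 Å at the reactant end of the path. The saddle point has an N6-H6 distance of 1.33 Å at the transition state and an O11-H6 distance of 1.16 Å at the transition state. The forecast of 1.20 Å for O11-H6 turned out 0.04 Å too long. O11-H6 at the transition state, 1.16 Å, is shorter than H7-O2, 1.53 Å. The products have an O11-H6 distance of 0.99 Å at the product end of the path and an H7-O2 distance of 1.00 Å at the product end of the path.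

The Wiberg bond orders come from GFN2-xTB. Within the saddle point, the calculation has O11-H6 with a bond order of 0.49 at the transition state and N6-H6 with a bond order of 0.38. The pair around H7 shows N7-H7 with a bond order of 0.72 and H7-O2 with a bond order of 0.17. The carbon-oxygen bonds at O11 and O2 have O11-C8 with a bond order of 1.14 and O2-C4 with a bond order of 1.39.

The remaining distance belongs to H7 on N7. The reactants have an N7-H7 distance of 1.04 Å at the reactant end of the path, and the saddle point has an N7-H7 distance of 1.08 Å at the transition state. The forecast of 1.25 Å for N7-H7 turned out 0.17 Å too long. The potential was trained to reproduce ωB97M-V/def2-TZVPD. The numbers include one correction fitted to DFT on like steps: the energy of the saddle point was lowered by three tenths of a kcal/mol.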